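Look first at the left-hand side, the reactant `c1cncc(C2(c3cccnc3)C[C:4](=[O+:3][O-:1])C2)c1`. You can see that it is built on a four-membered carbon ring. C4 is a member of that ring, and a methylene group sits on each side of it. Each methylene group leads on to one further ring carbon, and that carbon carries two pyridine rings. What sits on C4 itself? A chain of two oxygens: C4 is drawn double to O3, O3 bears a formal plus charge, and O1, at the end of the chain, bears a formal minus charge.

Now the right-hand side, the product `c1cncc(C2(c3cccnc3)C[C:4]3(C2)[O:1][O:3]3)c1`. Here you find a three-membered ring of one carbon and two oxygens, joined in a spiro fashion to the four-membered ring, and both formal charges are gone. The step drawn here, read from left to right, is a closure of a carbonyl oxide to a dioxirane.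

Which bonds have to change? C4-O1 forms, and that new bond closes the ring. C4-O3 drops to a single bond. In the reactant O1 is bonded to O3 alone, and the new bond ties it to C4 as well.

So ask yourself three things. How close are C4 and O1 at the transition state? How far has each bond come there? And what happens to the charges on these two atoms on the way?

Take the distance. The optimised saddle point has C4-O1 at 1.97 Å at the transition state, and the path ends with C4-O1 at 1.38 Å at the product end of the path.

Now the bonds. By bond order is meant the Wiberg bond order in the IAO basis, by charge the IAO charge, at B3LYP-D3(BJ)/def2-SVP. The calculation has C4-O1 with a bond order of 0.37 at the transition state and C4-O3 with a bond order of 1.38. C4-O1 stands at 12% of its change in bond order. Where on the path does this point lie? This is an early transition state. And how many stages does the path take? Along the path the bonds change in one stage.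

What about the charges? You start from C4 with a charge of 0.31 e at the reactant end of the path and O1 with a charge of -0.45 e. Next comes C4 with a charge of 0.43 e at the transition state, beside O1 with a charge of -0.42 e.

Only now do you turn to the energies. Unless something else is named, barriers are counted from the reactant at its lowest located minimum and given in free energy (harmonic, 1 atm), in the gas phase, at ωB97M-V/def2-TZVP//B3LYP-D3(BJ)/def2-SVP. How high is the climb? The calculation gives a barrier of 16.5 kcal/mol at ωB97M-V/def2-TZVP//B3LYP-D3(BJ)/def2-SVP in the gas phase, in free energy (harmonic, 1 atm), above the reactant at its lowest located minimum. And where does the step end? It ends with a -25.0 kcal/mol reaction energy at ωB97M-V/def2-TZVP//B3LYP-D3(BJ)/def2-SVP in the gas phase, in free energy (harmonic, 1 atm), between the reactant and the product, each at its lowest located minimum.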